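Start with `C[N:5]([CH3:9])[CH2:1][C:3]#[N:2]` and `[CH3:9][NH:5][CH2:1][C:3]#[N:2]` as drawn. Each is an amine whose nitrogen N5 carries a cyanomethyl arm, C1 with the cyano group C3 and N2, and a methyl group, C9 with its hydrogen H9. The whole step for the methyl member is `C[N:5]([CH3:9])[CH2:1][C:3]#[N:2]>>C[N:5]=[CH2:9].[NH:2]=[C:3]=[CH2:1]`. H9 leaves C9 and lands on N2: C9-H9 breaks and N2-H9 forms. N5-C1 breaks too, and the molecule falls into an imine and the fragment `[CH2:1]=[C:3]=[NH:2]`. The reacting atoms H9, C9, N5, C1, C3 and N2 close a ring of six at the transition state.

The one change sits on N5 itself, an atom that gives up a bond. In one member the third group on N5 is a methyl, in the other a hydrogen.

What would one guess from the drawings alone? The forecaster reasoned that the lone pair on N5 pushes the fragmentation along. It thought an alkyl group would make that pair more available and would put more electron density on N5 and C9. The forecaster argued that the methyl should also stabilise the growing carbon-nitrogen double bond of the imine, and that the transition state would share in this. It expected the methyl amine to go over the lower barrier, by a clear margin.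

Now the energies, for which the level is ωB97M-V/def2-TZVP//B3LYP-D3(BJ)/def2-SVP in the gas phase and the energies are given in electronic energy, unless something else is named; a barrier is counted from the minimum at the reactant end of the path. At this level of theory the barrier of the methyl member lies 2.4 kcal/mol above that of the hydrogen member. On the direction, the forecast that the methyl member would have the lower barrier does not hold: the barrier for the hydrogen member, 69.6 kcal/mol, is lower than that for the methyl member, 72.0 kcal/mol. On the size of the gap, the forecast of 2.0 kcal/mol for the gap by which the methyl member would lie below the other came out 4.4 kcal/mol too large.

Next come the two transition states, bond by bond, beginning at the nitrogen that was changed. The calculation gives an N5-C1 distance of 2.07 Å at the transition state of the methyl member, and an N5-C1 distance of 2.05 Å at the transition state of the hydrogen member. For H9 on its way across, the calculation gives a C9-H9 distance of 1.50 Å at the transition state of the methyl member and an N2-H9 distance of 1.21 Å. The other saddle point shows a C9-H9 distance of 1.52 Å at the transition state of the hydrogen member and an N2-H9 distance of 1.20 Å. A note before asking how far the bonds have come: bond orders are Wiberg bond orders in the IAO basis, at B3LYP-D3(BJ)/def2-SVP. By this measure on average the three forming and breaking bonds stand at 62% of their change in bond order at the transition state of the methyl member, and on average the three forming and breaking bonds stand at 65% of their change in bond order at the transition state of the hydrogen member. At this level the transition state is late in both members. Set side by side, the two members are about the same in the N2-H9 distance, the C9-H9 distance, the N5-C1 distance, the mean share of their change in bond order that the three forming and breaking bonds have made and the synchronicity, all at the transition state.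

That leaves the place where each step ends. The calculation finds that the reaction energy in electronic energy between the minima at the two ends of the path at ωB97M-V/def2-TZVP//B3LYP-D3(BJ)/def2-SVP in the gas phase for the methyl member, 36.3 kcal/mol, is higher than that for the hydrogen member, 33.5 kcal/mol. What comes with the lower barrier in this pair?

In this pair the lower barrier at ωB97M-V/def2-TZVP goes with the lower reaction energy between the minima at the two ends of the path.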